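Study notes on one step, as drawn: `C(c1ccc(cc1)CNC(=O)c1[c:2]([cH:3][cH:7]c(c1)C[C@@H]1SC(=O)NC1=O)OC(C)C)(F)(F)F.[CH3:8]>>O=C1NC(=O)[C@@H](S1)CC1=[CH:7][C@@H:3]([C:2](OC(C)C)C(C(=O)NCc2ccc(C(F)(F)F)cc2)=C1)[CH3:8]`.

The forecaster's first thought was that C3 would change from a flat ring carbon to a tetrahedral one and that the ring would give up its aromatic stabilization.

As drawn, the step is an attack of a small carbon radical on a ring carbon of a six-membered aromatic ring.

The new bond should largely pay for that loss. The forecaster reasoned that the loss would still impose a barrier. It assumed that small radicals adding to plain benzene would give the baseline.

Then the substituents. The forecaster reasoned that attack at C3 would put the unpaired electron on C2, on C7 and on the ring carbon para to C3. The oxygen on C2 should give the developing radical some stabilization. The forecaster mistakenly thought that the alkyl substituent should add a little delocalization support, but that group sits meta to C3, on a ring carbon with a node. The forecaster judged that the amide carbonyl would sit on a ring carbon with a node and offer only a mild inductive effect. A weakly nucleophilic methyl radical would get no special polar help from the alkoxy ring. The isopropoxy group next to C3 should hinder attack only slightly. The forecaster argued that the remote groups would matter little, apart from a small dispersion attraction to the incoming radical.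

The forecaster concluded that the barrier would lie a little below that of plain benzene. Because the step should release energy, the forecaster expected an early transition state with the forming C3-C8 bond long.

The structures and energies were computed with a neural network potential, OrbMol v2. Gas-phase electronic energy is meant, counted from the separated molecules.

Now the structures again. In the drawn product, C3-C8 forms, C2-C3 turns into a single bond and C3-C7 drops to a single bond. C3 carries the methyl carbon and one hydrogen there, and C2 holds the isopropoxy group and the radical centre.

The calculation gives this step a barrier of 7.4 kcal/mol. The path started from one starting conformer.

The blind guess of 7.8 kcal/mol for the barrier turned out 0.4 kcal/mol too high.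

Across the whole step there is a -19.6 kcal/mol reaction energy, between the separate, relaxed molecules of the two sides.

On to the ring bonds at C3. The reactant has C2-C3 measuring 1.39 Å at the path's start and C3-C7 measuring 1.38 Å at the path's reactant end. The transition state has C2-C3 at 1.42 Å in the transition state and C3-C7 measuring 1.41 Å in the transition state. The product has C2-C3 of length 1.50 Å at the path's product end, C3-C7 measuring 1.50 Å at the path's product end and C3-C8 measuring 1.54 Å at the end of the path.

For the new bond, the optimised structure has C3-C8 at 2.20 Å at the transition state.

The forecast of 2.27 Å for C3-C8 was 0.07 Å too long. The potential mimics ωB97M-V with def2-TZVPD. The energy of the separated reactants was raised by four tenths of a kcal/mol, to agree with DFT on related steps.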